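I have this step, `C[C:8]1=[CH:1][C:3](=O)[C@:5]1(C)C(F)(F)F>>C/[C:8]([CH:1]=[C:3]=O)=[C:5](/C)C(F)(F)F`: which bonds change, and how high is its barrier?

Start with the one bond that has to break: C3-C5. It is the single bond between the carbonyl carbon C3 and C5, the ring carbon that bears a methyl group and the trifluoromethyl group. Nothing has to be made between atoms that were apart, and everything else is a change of bond order along the atoms that stay linked. C3-C1 rises to a double bond. C8-C5 rises to a double bond. C1-C8 drops to a single bond.

Now read the reactant as drawn. The atoms C1, C3, C5 and C8 close a four-membered ring, a cyclobutenone. C8 carries a methyl group and is double-bonded to C1, which carries the only hydrogen on the ring. C3 carries the carbonyl oxygen. C5 is a stereocentre, with C3, C8, its methyl group and the trifluoromethyl group as its four neighbours.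

Then read the product. The ring is gone and an open chain stands in its place, a vinylketene. C1, C3 and the oxygen make up the ketene unit. C5 now has three neighbours and is one end of a double bond to C8, so the stereocentre is gone as well. As drawn, the two methyl groups stand on opposite sides of that double bond, and the trifluoromethyl group stands on the side of the methyl group on C8.

Every atom of the reactant is still there in the product: one molecule goes in and one comes out. All of this happens in one step, with one saddle point between the ring and the chain. How high is that saddle point?

Each number in a solvent rests on single points at the gas-phase geometries, in electronic energy at B3LYP-D3(BJ)/def2-SVP, and is set against the gas phase; the barrier is counted from the minimum at the reactant end of the path; up to 0.5 kcal/mol counts as about the same. For the opening of the ring, the calculation gives a barrier of 28.5 kcal/mol in the gas phase. The conductor-like model raises the barrier by 1.7 kcal/mol in acetonitrile and raises it by 0.9 kcal/mol in toluene. SMD raises the barrier by 1.7 kcal/mol in acetonitrile and raises it by 0.9 kcal/mol in toluene. For each solvent the two continuum models, the conductor-like one and SMD, give barriers within 0.5 kcal/mol of each other. Charges are IAO charges. The labelled atoms are the ring carbons C1, C3, C5 and C8 as drawn: C3-C5 breaks, C3-C1 rises to a double bond, C8-C5 rises to a double bond, and C1-C8 drops to a single bond. At the transition state the labelled atoms bear 0.22 e more charge, signs aside, than at the reactant end of the path. Of every 100 steps computed alike whose labelled atoms bear over 0.10 e more charge, signs aside, at the transition state, acetonitrile in the conductor-like model lowers the barrier in 64, leaves it about the same in 20 and raises it in 16: this step is one of the 16 with the higher barrier; in SMD acetonitrile raises this step's barrier.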